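`C/[N:1]=[C:4](\c1ccc(C#N)cc1)[O:7][c:8]1ccccc1`

Notes to self, reading the drawing first: N1 carries a methyl group, C4 carries a para-cyanophenyl ring, and O7 carries an unsubstituted phenyl ring through its ring carbon C8, as in `C/[N:1]=[C:4](\c1ccc(C#N)cc1)[O:7][c:8]1ccccc1>>C[N:1]([C:4](c1ccc(C#N)cc1)=[O:7])[c:8]1ccccc1`. The step drawn here, read from left to right, is a Chapman rearrangement.

The reactant is an aryl imidate: C4 holds N1 by a double bond and O7 by a single bond. In the reactant, N1 has two neighbours, the methyl carbon and C4, and O7 also has two, C4 and C8. The four reacting atoms make an open chain, N1, C4, O7, C8, and C8 is also a member of the phenyl ring. The two ends of that chain, N1 and C8, have no bond between them in the reactant. The cyano group stands para to the ring carbon attached to C4, on the other ring.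

Reactant and product are isomers, and neither side has a formal charge on any atom. Four bonds change. C8-N1 forms, and it is the one new sigma bond of the step. C8-O7 breaks, and it is the one bond that is lost outright. O7-C4 rises to a double bond. C4-N1 drops to a single bond. The other two changes are changes of order alone. The methyl group, the cyano group and both six-membered rings stay intact, and C8 keeps its two ring neighbours.

The product is a tertiary amide: N1 now bears three carbons, the methyl carbon, C4 and C8, and C4 is now a carbonyl carbon.

Both barriers count from the reactant at its lowest located minimum, at B3LYP-D3(BJ)/def2-SVP in the gas phase, with geometries and harmonic frequencies of that level; in this class one molecule passes through the saddle point. Added here is the change in zero-point energy, the energy that a molecule's vibrations keep even at absolute zero. 40.5 kcal/mol in electronic energy, 38.9 kcal/mol with zero-point energy: a correction of -1.6 kcal/mol. 127 reactions counted for the class: a median correction of -1.7 kcal/mol, four in five between -1.9 kcal/mol and -1.4 kcal/mol. For a further reaction of the class: its electronic barrier less 1.7 kcal/mol, margin 0.3 kcal/mol: enough in at least four of five counted reactions. Here: 38.8 kcal/mol with the median correction, 38.9 kcal/mol by the calculation: 0.1 kcal/mol apart, inside the margin.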